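What is the barrier? I turn to the drawings. I start with `[NH2:5][c:9]1[c:4]([cH:2]c2cnc(nc2n1)C)-[c:3]1[c:6]([CH3:7])c(C)cc[cH:10]1`, case A. Then I take `[cH:13]1c(cc[c:14]([c:18]1-[c:12]1[cH:16]cc(c[c:11]1[O:17]C)C(=O)N1C[C@@]2(C[C@H]1CC(C)(C)C2)C)C)Cl`, case B. Each drawing holds a single bond between two six-membered aromatic rings, and that bond is the moving part. Each shows a rotation about the bond linking two aromatic rings, through the flat form. Each bond has the same pattern at its flanks: on each ring, one carbon holds hydrogen and the other holds a group. Away from the bond, the ring systems part ways. In case A, the ring holding C4 is fused to a second six-membered ring, and it has a ring nitrogen bonded to C9. In case B, the ring holding C12 stands alone and carries an amide that leads to a bridged bicyclic amine. I need numbers now, and I take them all from one place. A neural network potential named OrbMol v2 gave coordinates and energies. I begin with case A. Around C3-C4 of case A, C9 bears an amino group, C2 bears a hydrogen, C6 bears a methyl group and C10 bears a hydrogen. A second methyl group sits on the carbon beyond C6. Going through the plane brings C6 of case A past C2 and C10 past C9. I picture the rings turning. The twist of one ring against the other of case A moves from about 70° through 2° in the transition structure to about 70°. Where C6 of case A passes C2, H7···H2 closes to 1.95 Å in the transition state. On the edge where C10 of case A faces C9, the closest contact at the saddle point is H10···H5 at 1.84 Å. At the transition state C3-C4 of case A comes to 1.50 Å; it is 1.49 Å in the first minimum and 1.49 Å in the second minimum. Now I want the energy. Gas-phase electronic energy is meant, measured from the starting minimum. I read a barrier of 20.1 kcal/mol for case A. One starting conformer of each molecule was followed. The end of case A lies at 0.0 kcal/mol against the start, which counts as level. The potential approximates ωB97M-V/def2-TZVPD. I move on to case B. Around C12-C18 of case B, C14 bears a methyl group, C13 bears a hydrogen, C11 bears a methoxy group and C16 bears a hydrogen. A chlorine sits on the carbon beyond C13. One flank differs: case A puts nitrogen on it, and case B puts oxygen. At the saddle point C11 of case B faces C13 and C16 faces C14. The angle between the two ring planes of case B goes from about 65° in the first minimum to 0° at the saddle and to about 65° in the second minimum. Where C11 of case B passes C13, the nearest approach is O17···H13 at 1.90 Å. Here I get a barrier of 13.5 kcal/mol for case B. End minus start of case B is 0.0 kcal/mol, too little to call one the lower. I set the two energies side by side. From case B to case A the barrier goes up by 6.6 kcal/mol. I look back at the drawings before I pin that gap on any single flank. The molecules differ in more than the groups next to the axis. I also keep the limits of my path in view. Each molecule has one located transition state here, and others may exist.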